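How high is the barrier when `CC(C)O[C@@H]1C[C@H]2C=N[C@]1(C)N=N2` gives up dinitrogen, and what does its transition state look like?

Let us take it slowly, and start with what a forecaster could see and what stayed hidden. A forecaster working blind has the drawings in hand and the list of bonds that change, and no computed energy or distance at all. So look at the drawing in the same way. In `CC(C)O[C@@H]1C[C@H:6]2[CH:7]=[N:8][C@:1]1(C)[N:9]=[N:3]2` the carbons C1 and C6 are the two bridgeheads, and three bridges of two atoms each run between them. One bridge is N9 and N3, joined by a double bond. A second is C7 and N8, also joined by a double bond. The third is a pair of saturated carbons, and the one attached to C1 bears the isopropoxy group. C1 also carries a methyl group, while C6 carries a hydrogen.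

The products are `C[C:1]1=[N:8][CH:7]=[CH:6]C[C@H]1OC(C)C` and `[N:3]#[N:9]`. Reading across the arrow, C1-N9 and N3-C6 break, and N9 and N3 leave as dinitrogen. C1-N8 rises to a double bond, C6-C7 rises to a double bond, N9-N3 rises to a triple bond, and C7-N8 drops to a single bond. What the drawing hides is the shape of the saddle point between the two sides and the energy it costs.

The forecaster reasoned that the bond from the fully substituted C1 to N9 would be the weaker of the two breaking bonds. It thought that this bond would stretch further at the transition state. It thought that the stretch would be helped by incipient conjugation with the neighbouring carbon-nitrogen double bond. The secondary carbon C6 should hold N3 more tightly. Therefore the forecaster guessed a value for each distance, with C1-N9 the longer of the two. The forecaster reasoned that losing so stable a molecule as dinitrogen would release a great deal of energy, which should pull the transition state toward the reactant. It expected an early transition state. The forecaster argued that the conjugation of the product should keep the climb in check, and it guessed one figure for the barrier.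

Now we turn to the calculation. What follows is electronic energy at ωB97M-V/def2-TZVP on geometries from B3LYP-D3(BJ)/def2-SVP in the gas phase wherever nothing else is named, with each barrier counted from the minimum at the reactant end of the path. Across the whole step the calculation has a -36.6 kcal/mol reaction energy in electronic energy between the minima at the two ends of the path at ωB97M-V/def2-TZVP//B3LYP-D3(BJ)/def2-SVP in the gas phase. The climb itself comes next, and five evaluations on one set of geometries are worth seeing side by side. On the geometries optimised at B3LYP-D3(BJ)/def2-SVP, the saddle point's and those of the minima on both sides, the barrier in electronic energy above the minimum at the reactant end of the path in the gas phase comes to 6.5 kcal/mol at B3LYP-D3(BJ)/def2-SVP, 5.3 kcal/mol at B3LYP-D3(BJ)/def2-TZVP, 9.1 kcal/mol at PBE0-D3(BJ)/def2-TZVP, 10.3 kcal/mol at ωB97X-D/6-311+G(d,p) and 10.0 kcal/mol at ωB97M-V/def2-TZVP. The blind forecast of 26.0 kcal/mol for the barrier in electronic energy above the minimum at the reactant end of the path at ωB97M-V/def2-TZVP//B3LYP-D3(BJ)/def2-SVP in the gas phase came out 16.0 kcal/mol too high.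

A surrounding medium is the next question, and two continuum models give a view of it. Going from the gas phase to the SMD (solvation model based on density) continuum model of toluene at B3LYP-D3(BJ)/def2-SVP, in electronic energy, raises the barrier, counted from the reactant at its lowest located minimum, by 1.1 kcal/mol. Going from the gas phase to the SMD (solvation model based on density) continuum model of acetonitrile at B3LYP-D3(BJ)/def2-SVP, in electronic energy, raises the barrier, counted from the reactant at its lowest located minimum, by 2.3 kcal/mol.

Now the geometry of the saddle point. On the bond at the methyl-bearing carbon, the optimised structures show a C1-N9 distance of 1.52 Å at the reactant end of the path and then a C1-N9 distance of 1.80 Å at the transition state. The forecast of 2.25 Å for C1-N9 came out 0.45 Å too long. The other breaking bond, at C6, shows an N3-C6 distance of 1.51 Å at the reactant end of the path and then an N3-C6 distance of 1.84 Å at the transition state. The forecast of 1.95 Å for N3-C6 came out 0.11 Å too long, which counts as a hit. Set side by side, C1-N9 at the transition state, 1.80 Å, is shorter than N3-C6, 1.84 Å.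

Distances are one measure, and the electrons offer another. Charges are IAO charges and bond orders are Wiberg bond orders in the IAO basis, at B3LYP-D3(BJ)/def2-SVP. At C1 the calculation has a charge of 0.18 e on C1 at the reactant end of the path and then a charge of 0.19 e on C1 at the transition state. At C6 there is a charge of -0.08 e on C6 at the reactant end of the path and then a charge of -0.11 e on C6 at the transition state. The departing nitrogens show a charge of -0.10 e on N9 at the reactant end of the path and then a charge of -0.07 e on N9 at the transition state, and its partner has a charge of -0.10 e on N3 at the reactant end of the path and then a charge of -0.06 e on N3 at the transition state.

Next come the bond orders at the saddle point. The two breaking bonds appear as C1-N9 with a bond order of 0.58 and N3-C6 with a bond order of 0.57. Around them the structure shows C1-N8 with a bond order of 1.24, C6-C7 with a bond order of 1.24 and N9-N3 with a bond order of 2.33. The remaining changing bond appears as C7-N8 with a bond order of 1.59.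

Now put those orders on a scale from one end of the path to the other. C1-N9 stands at 37% of its change in bond order, and N3-C6 stands at 38% of its change in bond order. Along the path N3-C6 and C1-N9 change together, and the path has a single stage. On average the two breaking bonds stand at 38% of their change in bond order at the transition state. The blind forecast that the transition state would be early holds: this is an early transition state.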